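Look at the groups on the reacting atoms in `C/[N:9]=[CH:2]/[C:1](Br)=[N+:4]=[N-:5]>>C[n:9]1[cH:2][c:1](Br)[n:4][n:5]1`. A methyl group sits on N9, a hydrogen on C2 and a bromine on C1. What else is attached to C1? It has two other neighbours: C2, which is joined to N9 by a double bond, and N4, the middle atom of a diazo group. So you are reading a chain of five atoms: N9, C2, C1, N4, N5.

Now the charges as drawn. N4 carries a formal plus, N5 carries a formal minus, and the molecule as a whole is neutral. The imine nitrogen N9 carries no formal charge. Where are the ends of the chain? They are N9, with its methyl group, and N5, which bears no substituent at all.

Turn to the right-hand side of the reaction. Which two atoms does the product join that the reactant keeps apart? N9 and N5. Draw that link and the chain meets itself, so a ring closes. The product is `Cn1cc(Br)nn1`, a triazole: a five-membered ring with three nitrogens in a row and two carbons, and no formal charges.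

How many bonds must form? One, N9-N5, and nothing has to break. No atom leaves. What about the bonds that stay? As drawn in the reactant, N9-C2 and N4-N5 are double and C2-C1 is single. All three stand in the ring of the product, and C2-C1 gains double-bond character there. The bromine and the methyl group stay outside that ring as substituents.

So the whole step is a chain closing on itself. How high is the pass between the open chain and the ring?

Energies are electronic, at B3LYP-D3(BJ)/def2-SVP; the barrier is counted from the minimum at the reactant end of the path; each number in a solvent rests on single points at the gas-phase geometries and is set against the gas phase; 0.5 kcal/mol or less counts as about the same. The calculation finds a barrier of 7.8 kcal/mol in the gas phase. C2 keeps its hydrogen through the step. In the conductor-like model acetonitrile lowers the barrier by 0.2 kcal/mol and toluene lowers it by 0.1 kcal/mol: both count as about the same as in the gas phase. The bromine stays on C1 in reactant and product. In SMD acetonitrile lowers the barrier by 1.0 kcal/mol and toluene lowers it by 0.8 kcal/mol. N9 keeps its methyl group in the product. Between the conductor-like model and SMD the barrier differs most for acetonitrile: by 0.8 kcal/mol, SMD's being the lower. By charge is meant the IAO charge. The labelled atoms are the five of the chain as drawn, the imine nitrogen N9, its neighbour C2, the bromine-bearing C1 and the two diazo nitrogens N4 and N5; at them N9-N5 forms, C2-C1 gains double-bond character, and N9-C2 and N4-N5 go down in bond order. Signs aside, the labelled atoms bear 0.19 e less charge at the transition state than at the reactant end of the path. In every 100 steps computed alike whose labelled atoms bear over 0.10 e less charge, signs aside, at the transition state, acetonitrile in the conductor-like model lowers the barrier in 31, raises it in 34 and leaves it about the same in 35: this step belongs to the 35 with about the same barrier; in SMD acetonitrile lowers this step's barrier.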